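What happens to these two molecules in this step, and how high is its barrier?

Start with the groups at the reacting atoms, as the drawing has them: `C=[CH:2][CH:4]=O.N[NH2:8]>>C=[CH2:2].N[NH:8][CH:4]=O`. The class of this step gathers steps that start from two molecules, drawn from a public data set and recomputed at one level, in each of which, as here, a carbon-hydrogen bond forms, a carbon-nitrogen bond forms, a carbon-carbon bond breaks and a hydrogen-nitrogen bond breaks. The sorting looks at the changing bonds and at which of them share an atom, at nothing beyond in the molecules; the members hold up to 10 non-hydrogen atoms.

Now to the atoms. One molecule, `C=[CH:2][CH:4]=O`, is a three-carbon aldehyde with a carbon-carbon double bond at its other end. C4 is the aldehyde carbon: it carries a doubly bonded oxygen, one hydrogen and a single bond to C2. C2 is the inner alkene carbon: it bears one hydrogen and a double bond to a methylene end. The other molecule, `N[NH2:8]`, is hydrazine, two nitrogens joined by a single bond with two hydrogens on each. N8 is one of these nitrogens: it carries the amino group, one further hydrogen and H8.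

Two bonds break: C4-C2, the single bond between the alkene carbon and the aldehyde carbon, and N8-H8. Two bonds form: N8-C4 and H8-C2. At the saddle point C2, C4, N8 and H8 form a ring of four atoms. In the products C2 bears the former H8 in place of C4, in ethene, `C=C`. N8 bears C4 in place of H8, in formylhydrazine, `NNC=O`.

In this class two molecules meet at the saddle point; level, geometries and harmonic frequencies: B3LYP-D3(BJ)/def2-SVP, gas phase; both barriers count from the separated molecules. The energy that vibrations keep at absolute zero, the zero-point energy, differs between starting point and saddle point: that difference is added to the electronic barrier. This step's barrier is 51.4 kcal/mol in electronic energy and 49.9 kcal/mol with zero-point energy: a correction of -1.5 kcal/mol. In the 88 steps counted for this class the median correction is -1.9 kcal/mol, four in five from -2.9 kcal/mol to -0.5 kcal/mol; this step's correction lies inside that range. The rule to carry over: electronic barrier less 1.9 kcal/mol gives the barrier with zero-point energy, within 1.4 kcal/mol for at least four in five counted steps. Applied here the rule yields 49.5 kcal/mol, the calculation 49.9 kcal/mol; that leaves 0.4 kcal/mol, which is inside the margin. On the same geometries the more reliable ωB97M-V/def2-TZVP gives this step an electronic barrier of 59.1 kcal/mol.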